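`C[C:9]1(C)[C:3](=O)[O:8][C@H:7]1c1ncco1`

Which bonds have to be made and broken among the labelled atoms C9, C3, C7 and O8? You read them off this drawing: `C[C:9]1(C)[C:3](=O)[O:8][C@H:7]1c1ncco1>>C[C:9](C)=[CH:7]c1ncco1.O=[C:3]=[O:8]`. The step drawn here, read from left to right, is a loss of carbon dioxide from a beta-lactone ([2+2] cycloreversion to an alkene). Two bonds break, C9-C3 and C7-O8. What is made? C9-C7 rises to a double bond, and O8-C3 rises to a double bond. What is the reactant? It is a four-membered ring of C3, O8, C7 and C9, and C3 is its carbonyl carbon, carrying a doubly bonded oxygen outside the ring. What sits at C9? You find two methyl groups there. And at C7? You find one hydrogen and an oxazole ring, joined through its carbon between nitrogen and oxygen; C7 is also the one stereocentre drawn. What stands on the right? One product is the alkene, with the two methyl groups on C9 and the hydrogen and the oxazole ring on C7. The other is carbon dioxide, whose carbon is C3 and whose oxygens are O8 and the former carbonyl oxygen. No structure was relaxed in a solvent model: each such model acts on the gas-phase geometries as they are; barriers are heights above the reactant at its lowest located minimum; all barriers rest on electronic energies from B3LYP-D3(BJ)/def2-SVP. This step's barrier stands at 33.4 kcal/mol in the gas phase and at 29.3 kcal/mol in a conductor-like polarizable continuum model of acetonitrile, and the shift is -4.1 kcal/mol. Looking at all 172 counted steps of this class, eight of ten shifts lie from -6.8 kcal/mol to -0.6 kcal/mol, around a median of -4.1 kcal/mol; this step is one of the counted; it lies within that span. Should a further step of the class come up, the barrier in the conductor-like model of acetonitrile is estimated as the one in the gas phase less 4.1 kcal/mol; that estimate has a margin of 3.5 kcal/mol, the farthest that the span runs from its median; the margin is on the shift alone, not on how true the continuum model is; the margin of this class is larger than half of its median shift (3.5 kcal/mol against 4.1 kcal/mol): in eight of ten counted steps the barrier shifts the same way, by -6.8 kcal/mol at one end and -0.6 kcal/mol at the other. Put to this step, the rule gives 33.4 kcal/mol less 4.1 kcal/mol, or 29.3 kcal/mol: to the tenth the barrier computed in the conductor-like model of acetonitrile; without the 4.1 kcal/mol of the rule the gap is 4.1 kcal/mol. B3LYP-D3(BJ)/def2-SVP puts this step's gas-phase barrier too low: on the same geometries ωB97M-V/def2-TZVP gives 42.7 kcal/mol.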